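The 2-furyl member: `O=[C:5]1[O:2][C@@H:8]2[CH:4]=[CH:3][C@@:9]1(C(F)(F)F)[CH:11]=[C:10]2c1ccco1>>O=[C:5]=[O:2].FC(F)(F)[c:9]1[cH:3][cH:4][cH:8][c:10](-c2ccco2)[cH:11]1`. The tert-butyl member: `CC(C)(C)[C:10]1=[CH:11][C@:9]2(C(F)(F)F)[C:5](=O)[O:2][C@H:8]1[CH:4]=[CH:3]2>>O=[C:5]=[O:2].CC(C)(C)[c:10]1[cH:8][cH:4][cH:3][c:9](C(F)(F)F)[cH:11]1`. Taken from left to right as drawn, each of the two reactions is a retro-Diels-Alder loss of carbon dioxide from the bicyclic adduct of a 2-pyrone and an alkyne.

Both reactions share one framework. Each left-hand side is a bicyclic lactone with C8 and C9 as bridgeheads, and a trifluoromethyl group stands on C9 in both. Three bridges join C8 to C9: O2 with the carbonyl carbon C5, the alkene carbons C4 and C3, and the alkene carbons C10 and C11. Each right-hand side holds two molecules: carbon dioxide, built from C5, O2 and the carbonyl oxygen, and a benzene ring built from C3, C4, C8, C10, C11 and C9.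

The changes in bonding are the same in both members. C9-C5 and C8-O2 break. The right-hand side has no link between atoms that stand unlinked on the left-hand side. O2-C5 rises to a double bond. C9-C3, C9-C11, C4-C8 and C8-C10 are drawn single on the left and gain double-bond character in the ring. C3-C4 and C11-C10 are drawn double on the left and are ring bonds on the right.

One group differs, and it stands on C10 on both sides: a 2-furyl group in the 2-furyl member, a tert-butyl group in the tert-butyl member. C10 is bonded to C8, the carbon that parts from O2. C11 stands between C10 and C9, the carbon that parts from C5, and on the right-hand side that places the changed group and the trifluoromethyl group in a meta relationship on the ring.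

Gas phase and electronic energy are common to the four reaction energies; a difference of 1.0 kcal/mol or less is too close to call; above that, the lower reaction energy is the more negative or less positive one; for both members the reaction energy is taken between the separate, relaxed molecules of the two sides, right-hand side less left-hand side; at neither level is a structure relaxed again: reactants and products stand as optimised at B3LYP-D3(BJ)/def2-SVP. At B3LYP-D3(BJ)/def2-SVP the 2-furyl member shows a reaction energy of -49.0 kcal/mol, the tert-butyl member one of -46.5 kcal/mol: the 2-furyl member is lower in reaction energy by 2.5 kcal/mol. Taken at B3LYP-D3(BJ)/def2-TZVP, the reaction energy is -55.7 kcal/mol in the 2-furyl member's case and -53.1 kcal/mol in the tert-butyl member's; the 2-furyl member's reaction energy is the lower of the two, by 2.6 kcal/mol. The tert-butyl member's reaction energy less the 2-furyl member's equals the energy of an exchange on paper, in which the tert-butyl member's reaction runs forwards and the 2-furyl member's backwards. As the level changes, the 2-furyl member's reaction energy shifts by -6.7 kcal/mol, the tert-butyl member's by -6.6 kcal/mol; the difference between the two changes by 0.1 kcal/mol, from +2.5 kcal/mol to +2.6 kcal/mol. From 247 reactions of this class 329 pairs were formed and counted: the median shift of a reaction energy is 5.4 kcal/mol in size, the median change of a difference 0.3 kcal/mol; eight in ten differences change by 0.5 kcal/mol or less; a lower member is named at B3LYP-D3(BJ)/def2-SVP in 250 pairs; at B3LYP-D3(BJ)/def2-TZVP that member stays lower in 231, gives way in none, and the call is too close in 19; the pairs counted for the class include this pair. For a pair of the class that was not counted, take the difference at B3LYP-D3(BJ)/def2-TZVP to be its value at B3LYP-D3(BJ)/def2-SVP: within 0.5 kcal/mol of that value eight times out of ten; in 231 of the 250 ranked pairs the lower member stays the same; one reaction energy alone shifts by 5.4 kcal/mol in the median, at least double the 0.3 kcal/mol of a difference; the 0.5 kcal/mol reflects how the differences scatter, not how accurate either level is. The rule, applied to this pair, misses by 0.1 kcal/mol, within the 0.5 kcal/mol allowed; at B3LYP-D3(BJ)/def2-SVP as at B3LYP-D3(BJ)/def2-TZVP, the lower reaction energy belongs to the 2-furyl member.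

How often such an estimate holds was counted on some computed cases of the class; for further cases it may hold less often.

B3LYP-D3(BJ)/def2-TZVP puts the reaction energies too low: on the same geometries ωB97M-V/def2-TZVP gives -45.9 kcal/mol for the 2-furyl member and -42.8 kcal/mol for the tert-butyl member.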